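`Fc1ccc([N:8]=[N+:7]=[N-:6])cc1.C[C:9]1=[CH:2]C1>>C[C@:9]12C[C@H:2]1[N:6]=[N:7][N:8]2c1ccc(F)cc1`

`CC[N:8]=[N+:7]=[N-:6].C[C:9]1=[CH:2]C1>>CC[N:8]1[N:7]=[N:6][C@@H:2]2C[C@:9]12C`

Taken from left to right as drawn, each of the two reactions is a 1,3-dipolar cycloaddition of an azide to an alkene.

The two azides differ at one spot: N8 carries a 4-fluorophenyl ring in the 4-fluorophenyl member and an ethyl group in the ethyl member. On the left-hand side of each reaction stand two separate molecules. One is the azide, a chain N8, N7, N6 with a plus charge drawn on N7 and a minus charge on N6. The other is the same alkene in both members, a three-membered carbon ring with its double bond between C9 and C2, a methyl group on C9 and a hydrogen on C2. On the right-hand side stands one molecule with two rings sharing C9-C2: a five-membered ring of N8, N7, N6, C2 and C9, and the three-membered carbon ring. Two bonds are new, N8-C9 and N6-C2. C9-C2 drops to a single bond, N8-N7 drops to a single bond, and the drawn charges on N7 and N6 are gone. The changed group sits directly on N8, an atom whose bonds change, on both sides of each reaction. In the 4-fluorophenyl member a ring carbon is bonded to N8, and the fluorine stands on the ring carbon opposite it. In the ethyl member the methylene carbon of the group is bonded to N8.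

Which member has the lower, that is the more negative, reaction energy is said only for differences above 1.0 kcal/mol; the same structures, those optimised at B3LYP-D3(BJ)/def2-SVP, are used at both levels; gas phase and electronic energy are common to the four reaction energies; both reaction energies are defined alike: the difference between the separate, relaxed molecules of the two sides, with the left-hand side subtracted.

The 4-fluorophenyl member's reaction energy at B3LYP/def2-SVP amounts to -43.5 kcal/mol, the ethyl member's to -45.4 kcal/mol, so that the ethyl member lies 1.9 kcal/mol lower.

The reaction energies at B3LYP-D3(BJ)/def2-SVP are -51.1 kcal/mol (the 4-fluorophenyl member) and -52.4 kcal/mol (the ethyl member); the ethyl member's reaction energy is the lower of the two, by 1.3 kcal/mol.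

The difference, the ethyl member's reaction energy less the 4-fluorophenyl member's, is itself a reaction energy: that of a formal exchange, the ethyl member's reaction run forwards and the 4-fluorophenyl member's run backwards.

As the level changes, the 4-fluorophenyl member's reaction energy shifts by -7.6 kcal/mol, the ethyl member's by -7.0 kcal/mol; that takes the difference from -1.9 kcal/mol to -1.3 kcal/mol: a change of 0.6 kcal/mol.

Within the class (837 counted pairs from 758 reactions), this change of level shifts a reaction energy by 7.1 kcal/mol and the difference within a pair by 0.6 kcal/mol, median sizes; in eight pairs out of ten the difference changes by at most 1.2 kcal/mol; of 578 pairs with a lower member at B3LYP/def2-SVP, that member is still the lower at B3LYP-D3(BJ)/def2-SVP in 501, the other one in none, and the call is too close in 77; the pairs counted for the class include this pair.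

In the case of one more pair from this class, carry the difference at B3LYP/def2-SVP over unchanged; eight times out of ten the difference at B3LYP-D3(BJ)/def2-SVP lies within 1.2 kcal/mol of that; in 501 of the 578 ranked pairs the lower member stays the same; one reaction energy alone shifts by 7.1 kcal/mol in the median, at least double the 0.6 kcal/mol of a difference; agreement between the two settings is counted; the accuracy of either level is a separate matter.

Carried over unchanged, this pair's difference would be off by 0.6 kcal/mol, within the 1.2 kcal/mol allowed; and the ethyl member keeps the lower reaction energy from B3LYP/def2-SVP to B3LYP-D3(BJ)/def2-SVP.

How often such an estimate holds was counted on some computed cases of the class; for further cases it may hold less often.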